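The bonds that have to be made and broken stand in the step `OC[C:6]([CH2:5][CH2:4][CH:9]=[CH2:3])=[CH2:1]>>OC[C:6](=[CH2:5])[CH2:1][CH2:3][CH:9]=[CH2:4]`. C3-C1 is the new bond. C4-C5 is the bond that breaks. As drawn, from left to right, this step is a Cope rearrangement. The reactant, `C=CCCC(=C)CO`, is an open chain of six carbon atoms, running C3, C9, C4, C5, C6, C1, with one branch on C6. It holds two carbon-carbon double bonds, one between C3 and C9 and one between C6 and C1, and the two methylene groups C4 and C5 stand between them. C3 and C1 are the methylene ends of the chain. The product, `C=CCCC(=C)CO`, has the same plain structure as the reactant: its chain runs C4, C9, C3, C1, C6, C5, again with one branch on C6, and only the labels tell the two ends of the step apart.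

One bond forms and one breaks. C3-C1 forms between the two methylene ends of the reactant, and C4-C5, the single bond between its two inner methylene groups, breaks. C6-C1 drops to a single bond, and C3-C9 drops to a single bond. C5-C6 rises to a double bond, and C9-C4 rises to a double bond. C4 and C5 are the methylene ends of the product, and C1 and C3 are its inner methylene groups.

Of the six reacting atoms, C1, C3, C4 and C5 carry hydrogen alone beside their carbon neighbours. C9 carries one hydrogen. C6 carries no hydrogen: its branch is a hydroxymethyl group, the one substituent on the reacting atoms. The hydroxyl oxygen stands on the carbon next to C6, outside the reacting atoms, and none of the bonds of that group is among those that change. In the reactant the hydroxymethyl group stands on a carbon of the double bond to C1; in the product it stands on a carbon of the double bond to C5. At the saddle point the reacting atoms form a ring of six atoms, C1, C6, C5, C4, C9 and C3, in the shape of a boat.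

How far a bond has come means the share that it has made of its change in Wiberg bond order between the path's two ends; energies are electronic, at B3LYP-D3(BJ)/def2-SVP, in the gas phase, counted from the minimum at the reactant end of the path. The barrier comes to 38.0 kcal/mol, the reaction energy to +0.3 kcal/mol. At the saddle point C3-C1 measures 2.17 Å (bond order 0.43) and C4-C5 measures 2.16 Å (bond order 0.43). On the mean the two forming and breaking bonds have come 50% of their way at the saddle point; the 509 steps of its class computed alike show a median of 49%, eight of ten between 47% and 53%: this step lies inside that span. Up to a reaction energy of -2.0 kcal/mol, their median, these steps make up the half with the lower reaction energies, with saddle points at a median of 48%; the other half at 50%: in this class the bonds have come less far at the saddle points of the steps with the lower reaction energies; this step is of the half with the higher reaction energies. Its class beside two others computed alike, in the order of their median reaction energies; each gives that median and the median of how far the bonds have come at the saddle points: 166 steps of the kind a 1,3-dipolar cycloaddition of a nitrile ylide to an alkene: -61.9 kcal/mol, 23%; 162 steps of the kind a [3,3]-sigmatropic rearrangement of an allylic cyanate or thiocyanate to an isocyanate or isothiocyanate: -29.8 kcal/mol, 38%; this step's own class, 509 steps: -2.0 kcal/mol, 49%. On a next step of this step's class allow for 4 points to either side of the class's median: eight of ten or more of its steps lie within that; less far the lower that next step's reaction energy. At the more reliable ωB97M-V/def2-TZVP the median reaction energy for the 1,3-dipolar cycloaddition of a nitrile ylide to an alkene would be about -70 kcal/mol in place of -61.9 kcal/mol.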